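Student: If a paper quotes one barrier for this ring closure, how much does that number depend on the level it was obtained at?

Let us begin with the molecule itself, `C/[CH:6]=[CH:3]\N[CH:8]=[C:9]=O`. A nitrogen atom bearing one hydrogen sits in the middle. On one side it is bonded to C3, which is doubly bonded to C6, and C6 carries a methyl group. On the other side the nitrogen is bonded to C8, which is doubly bonded to C9, and C9 in turn is doubly bonded to an oxygen atom. So the two reacting carbon-carbon double bonds are tied to each other through that single nitrogen.

Now look at the product, `C[C@@H:6]1[C:9](=O)[C@@H:8]2N[C@@H:3]21`. The bond C8-C3 forms, and with the nitrogen this closes a three-membered ring. The bond C6-C9 forms as well, and this closes a four-membered ring made of C3, C6, C9 and C8, with the carbonyl group kept on C9 and the methyl group on C6. C8-C9 drops to a single bond, and C3-C6 drops to a single bond. At the saddle point the reacting atoms form a ring of four atoms.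

That is what the drawings tell us. What they leave open is your question, split in two. How high is the climb from the open chain to the saddle point? And by how much does the answer move when the energy is evaluated at another level on the same set of optimised structures?

Before any energy, the convention: the level is B3LYP-D3(BJ)/def2-SVP in the gas phase and the energies are given in electronic energy, unless something else is named; a barrier is counted from the minimum at the reactant end of the path.

The saddle point and the minima on both sides were located once, and the other levels are single points on those structures. The calculation gives the following for the climb: the barrier in electronic energy above the minimum at the reactant end of the path in the gas phase, always with the saddle point and the minima on both sides as optimised at B3LYP-D3(BJ)/def2-SVP, comes to 31.2 kcal/mol at B3LYP-D3(BJ)/def2-SVP, 32.7 kcal/mol at B3LYP/def2-SVP, 32.0 kcal/mol at M06-2X/def2-TZVP and 30.9 kcal/mol at ωB97M-V/def2-TZVP.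

The reaction energies deserve a paragraph of their own. At the geometry's own level the calculation gives a 7.5 kcal/mol reaction energy in electronic energy between the minima at the two ends of the path at B3LYP-D3(BJ)/def2-SVP in the gas phase. Leaving out the dispersion term gives an 8.5 kcal/mol reaction energy in electronic energy between the minima at the two ends of the path at B3LYP/def2-SVP//B3LYP-D3(BJ)/def2-SVP in the gas phase. Next comes a 1.7 kcal/mol reaction energy in electronic energy between the minima at the two ends of the path at M06-2X/def2-TZVP//B3LYP-D3(BJ)/def2-SVP in the gas phase. The fourth value is a 1.0 kcal/mol reaction energy in electronic energy between the minima at the two ends of the path at ωB97M-V/def2-TZVP//B3LYP-D3(BJ)/def2-SVP in the gas phase.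

Now the shifts of the barrier against the geometry's own level, in the same order. As for the dispersion term, at B3LYP-D3(BJ)/def2-SVP, in electronic energy, the D3(BJ) dispersion term lowers the barrier, counted from the minimum at the reactant end of the path, by 1.5 kcal/mol. For the next level, going from B3LYP-D3(BJ)/def2-SVP to M06-2X/def2-TZVP//B3LYP-D3(BJ)/def2-SVP, in electronic energy in the gas phase, moves the barrier, counted from the minimum at the reactant end of the path, by 0.8 kcal/mol, which counts as about the same. And for the remaining one, going from B3LYP-D3(BJ)/def2-SVP to ωB97M-V/def2-TZVP//B3LYP-D3(BJ)/def2-SVP, in electronic energy in the gas phase, moves the barrier, counted from the minimum at the reactant end of the path, by 0.4 kcal/mol, which counts as about the same.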